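`C1CC[CH2:8][C@:2]([OH:7])([O-:1])[C:4](=[O:3])C1`

In the anion on the left, C2 carries four groups: the hydroxyl oxygen O7, the negatively charged oxygen O1, the ring methylene carbon C8 and the carbonyl carbon C4. Next to C2, the carbon C4 holds O3 by a double bond as drawn. Five methylene groups and two oxygen-bearing carbons make up the ring of the reactant, seven members in all. The reaction as drawn is `C1CC[CH2:8][C@:2]([OH:7])([O-:1])[C:4](=[O:3])C1>>C1CC[CH2:8][C@@:4]([O-:3])([C:2]([OH:7])=[O:1])C1`. As drawn, from left to right, this step is a 1,2-shift of a carbon group in the hydroxide adduct of an aliphatic 1,2-diketone, the migration step of the benzilic acid rearrangement. C2-C8 breaks and C8-C4 forms. In the same step, O1-C2 rises to a double bond and C4-O3 drops to a single bond. The ring of the product has six members. Its quaternary carbon C4 bears the negatively charged oxygen O3 and a carboxylic acid group built on C2.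

The forecaster pictured the alkoxide on C2 pushing electron density toward the bond to C8. The forecaster reasoned that C8 would then slide across to the electrophilic carbon C4. The forecaster thought that a migrating alkyl carbon would lack aryl stabilization. It judged the three-center transition state to be not especially well stabilized. The forecaster argued that the strong push of the alkoxide would work against this. The forecaster assumed that the ring would hold the ketone in close proximity. One would then expect a barrier higher than for a phenyl migration. For the overall energy, the forecaster reasoned that the new carboxylic acid carbonyl would be a very strong bond. It thought that the charge would move onto a somewhat less stabilized tertiary alkoxide oxygen. The forecaster expected the ring contraction to give some relief as well. The balance should be downhill.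

Barriers are counted from the reactant at its lowest located minimum; unless something else is named they are given in electronic energy, in a conductor-like polarizable continuum model of water, at ωB97M-V/def2-TZVP//B3LYP-D3(BJ)/ma-def2-SVP (with p functions on hydrogen); the geometries were optimised in that medium too. The calculation arrives at a 26.3 kcal/mol barrier in electronic energy above the reactant at its lowest located minimum at ωB97M-V/def2-TZVP//B3LYP-D3(BJ)/ma-def2-SVP (with p functions on hydrogen) in a conductor-like polarizable continuum model of water. The blind forecast of 18.0 kcal/mol for the barrier in electronic energy above the reactant at its lowest located minimum at ωB97M-V/def2-TZVP//B3LYP-D3(BJ)/ma-def2-SVP (with p functions on hydrogen) in a conductor-like polarizable continuum model of water was 8.3 kcal/mol too low.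

This bare electronic figure is the first of a series. Next comes a 24.8 kcal/mol barrier in electronic energy with zero-point energy above the reactant at its lowest located minimum at ωB97M-V/def2-TZVP//B3LYP-D3(BJ)/ma-def2-SVP (with p functions on hydrogen) in a conductor-like polarizable continuum model of water. The enthalpy of activation is the heat content of the saddle point minus that of the reactant, with the vibrational, rotational and translational terms added to the electronic energy at fixed temperature and pressure. For this saddle point the series continues with a 24.7 kcal/mol barrier in enthalpy above the reactant at its lowest located minimum at ωB97M-V/def2-TZVP//B3LYP-D3(BJ)/ma-def2-SVP (with p functions on hydrogen) in a conductor-like polarizable continuum model of water. The entry after it is a 25.1 kcal/mol barrier in free energy (harmonic, 1 atm) above the reactant at its lowest located minimum at ωB97M-V/def2-TZVP//B3LYP-D3(BJ)/ma-def2-SVP (with p functions on hydrogen) in a conductor-like polarizable continuum model of water. The treatment of the low modes brings a 24.9 kcal/mol barrier in free energy (low modes after Grimme, 1 atm) above the reactant at its lowest located minimum at ωB97M-V/def2-TZVP//B3LYP-D3(BJ)/ma-def2-SVP (with p functions on hydrogen) in a conductor-like polarizable continuum model of water. The other standard state gives a 25.1 kcal/mol barrier in free energy (harmonic, 1 M) above the reactant at its lowest located minimum at ωB97M-V/def2-TZVP//B3LYP-D3(BJ)/ma-def2-SVP (with p functions on hydrogen) in a conductor-like polarizable continuum model of water, beside a 24.9 kcal/mol barrier in free energy (low modes after Grimme, 1 M) above the reactant at its lowest located minimum at ωB97M-V/def2-TZVP//B3LYP-D3(BJ)/ma-def2-SVP (with p functions on hydrogen) in a conductor-like polarizable continuum model of water.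

Turning to the level of theory, the barrier in electronic energy above the reactant at its lowest located minimum in a conductor-like polarizable continuum model of water, always with the saddle point and the minima on both sides as optimised at B3LYP-D3(BJ)/ma-def2-SVP (with p functions on hydrogen), comes to 24.1 kcal/mol at B3LYP-D3(BJ)/ma-def2-SVP (with p functions on hydrogen), 22.7 kcal/mol at B3LYP-D3(BJ)/def2-TZVP, 23.5 kcal/mol at PBE0-D3(BJ)/def2-TZVP and 26.3 kcal/mol at ωB97M-V/def2-TZVP.

The path ends at the product `O=C(O)C1([O-])CCCCC1`. The step shows a reaction energy of -5.4 kcal/mol in electronic energy between the minima at the two ends of the path at B3LYP-D3(BJ)/ma-def2-SVP (with p functions on hydrogen) in a conductor-like polarizable continuum model of water. It also has a reaction energy of -6.7 kcal/mol in electronic energy between the minima at the two ends of the path at ωB97M-V/def2-TZVP//B3LYP-D3(BJ)/ma-def2-SVP (with p functions on hydrogen) in a conductor-like polarizable continuum model of water. The two sides show a reaction energy of -6.7 kcal/mol in electronic energy between the separate, relaxed molecules of the two sides at ωB97M-V/def2-TZVP//B3LYP-D3(BJ)/ma-def2-SVP (with p functions on hydrogen) in a conductor-like polarizable continuum model of water. The blind forecast of -12.0 kcal/mol for the reaction energy in electronic energy between the separate, relaxed molecules of the two sides at ωB97M-V/def2-TZVP//B3LYP-D3(BJ)/ma-def2-SVP (with p functions on hydrogen) in a conductor-like polarizable continuum model of water was 5.3 kcal/mol too low.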